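Bonds to make, reading off `O=[C:4]=[C:2](F)F.CO[C:5]#[C:8]C(F)(F)F>>CO[C:5]1=[C:8](C(F)(F)F)[C:2](F)(F)[C:4]1=O`: C2-C8 and C4-C5. Nothing is drawn as breaking outright. C2-C4 drops to a single bond. C5-C8 is drawn triple on the left and double on the right. C2 carries the two fluorines and C4 the oxygen of the first molecule; in the second molecule, C5 bears the methoxy group and C8 the trifluoromethyl group. As drawn, from left to right, this step is a [2+2] cycloaddition of a ketene with an alkyne to a cyclobutenone.

Open questions for later me. How high is the saddle point? Counted from where: the two separated molecules, or the complex they make at the reactant end of the path? How far does the number move when the level changes on the same geometries, and how far when the medium changes?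

Start with the convention for these notes: what follows is electronic energy at ωB97M-V/def2-TZVP on geometries from B3LYP-D3(BJ)/def2-SVP in the gas phase, with each barrier counted from the separated molecules, wherever nothing else is named. The calculation gives a barrier of 12.2 kcal/mol at ωB97M-V/def2-TZVP//B3LYP-D3(BJ)/def2-SVP in the gas phase, in electronic energy, above the separated molecules.

The same saddle point has a barrier of 16.0 kcal/mol at ωB97M-V/def2-TZVP//B3LYP-D3(BJ)/def2-SVP in the gas phase, in electronic energy, above the complex of the two partners. Note to self: one saddle point, two correct numbers, and each needs its zero written beside it.

The two zeros can also be compared at the level that made the geometries. Counted from the complex of the two partners the barrier in electronic energy at B3LYP-D3(BJ)/def2-SVP in the gas phase is 6.3 kcal/mol higher than counted from the separated molecules. One caution: in a basis of this size each partner borrows the other's basis functions once the two are close, which lowers the complex and the transition state by a few kcal/mol against the separated molecules (basis-set superposition). That caveat stays attached to that gap.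

Now freeze the geometries and swap the level. The barrier in electronic energy above the separated molecules in the gas phase, always with the saddle point and the minima on both sides as optimised at B3LYP-D3(BJ)/def2-SVP, comes to 7.4 kcal/mol at B3LYP-D3(BJ)/def2-SVP, 10.1 kcal/mol at B3LYP/6-31G(d), 9.1 kcal/mol at M06-2X/6-31G(d), 11.5 kcal/mol at ωB97X-D/def2-SVP and 12.2 kcal/mol at ωB97M-V/def2-TZVP.

Next, the shifts one at a time, each against the level of the geometries. Shift by shift, going from B3LYP-D3(BJ)/def2-SVP to B3LYP/6-31G(d)//B3LYP-D3(BJ)/def2-SVP, in electronic energy in the gas phase, raises the barrier, counted from the separated molecules, by 2.7 kcal/mol. Second, going from B3LYP-D3(BJ)/def2-SVP to M06-2X/6-31G(d)//B3LYP-D3(BJ)/def2-SVP, in electronic energy in the gas phase, raises the barrier, counted from the separated molecules, by 1.7 kcal/mol. Third, going from B3LYP-D3(BJ)/def2-SVP to ωB97X-D/def2-SVP//B3LYP-D3(BJ)/def2-SVP, in electronic energy in the gas phase, raises the barrier, counted from the separated molecules, by 4.1 kcal/mol.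

Final variation: the medium. At B3LYP-D3(BJ)/def2-SVP, in electronic energy, a conductor-like polarizable continuum model of toluene in place of the gas phase moves the barrier, counted from the separated molecules, by 0.2 kcal/mol: the two values count as about the same. The second solvent comes with two models. At B3LYP-D3(BJ)/def2-SVP, in electronic energy, a conductor-like polarizable continuum model of acetonitrile in place of the gas phase moves the barrier, counted from the separated molecules, by 0.4 kcal/mol: the two values count as about the same. At B3LYP-D3(BJ)/def2-SVP, in electronic energy, the SMD (solvation model based on density) continuum model of acetonitrile in place of the gas phase lowers the barrier, counted from the separated molecules, by 1.4 kcal/mol.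

Where does the step lead? To the drawn product `COC1=C(C(F)(F)F)C(F)(F)C1=O`, a four-membered ring. The step has a reaction energy of -77.5 kcal/mol at B3LYP-D3(BJ)/def2-SVP in the gas phase, in electronic energy, between the minima at the two ends of the path. The path ends with a reaction energy of -79.9 kcal/mol at ωB97M-V/def2-TZVP//B3LYP-D3(BJ)/def2-SVP in the gas phase, in electronic energy, between the minima at the two ends of the path.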